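`C1CCC([C:4](/[CH:3]=[CH:7]\[CH:5]=[CH2:2])=[CH2:9])C1`

One bond has to be made in this step, C2-C9, and it joins the two methylene ends of an open chain. In the reactant `C1CCC([C:4](/[CH:3]=[CH:7]\[CH:5]=[CH2:2])=[CH2:9])C1` the atoms C2, C5, C7, C3, C4 and C9 run in an unbroken line, with double bonds drawn at C2-C5, C7-C3 and C4-C9, and C4 also carries a cyclopentyl group. In the product `C1CCC([C:4]2=[CH:3][CH:7]=[CH:5][CH2:2][CH2:9]2)C1` the new bond C2-C9 closes a six-membered ring. Each of C2-C5, C7-C3 and C4-C9 drops to a single bond. Each of C5-C7 and C3-C4 rises to a double bond. No bond of the drawn reactant is broken outright, and the cyclopentyl ring passes through the step unchanged.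

What the drawn structures leave open is the height of the barrier, the energy of the ring closure, and the spread of both across the levels applied to them. The saddle point and the minima on both sides were optimised at B3LYP-D3(BJ)/def2-SVP, and every other level discussed below is a single point on those structures. A convention is needed at this point: unless something else is named, an energy here is an electronic energy at B3LYP-D3(BJ)/def2-SVP in the gas phase, and a barrier is counted from the reactant at its lowest located minimum. For the geometry's own level the calculation gives a barrier in electronic energy above the reactant at its lowest located minimum at B3LYP-D3(BJ)/def2-SVP in the gas phase that comes to 25.4 kcal/mol. The ring closure itself comes with a -21.2 kcal/mol reaction energy in electronic energy between the separate, relaxed molecules of the two sides at B3LYP-D3(BJ)/def2-SVP in the gas phase.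

What follows when the basis set alone is exchanged? With the first alternative, the result is a barrier in electronic energy above the reactant at its lowest located minimum at B3LYP-D3(BJ)/6-31G(d)//B3LYP-D3(BJ)/def2-SVP in the gas phase that comes to 25.4 kcal/mol. Set against B3LYP-D3(BJ)/def2-SVP, B3LYP-D3(BJ)/6-31G(d)//B3LYP-D3(BJ)/def2-SVP moves the barrier, counted from the reactant at its lowest located minimum, by 0.0 kcal/mol, which counts as about the same, both in electronic energy in the gas phase. The second alternative yields a barrier in electronic energy above the reactant at its lowest located minimum at B3LYP-D3(BJ)/def2-TZVP//B3LYP-D3(BJ)/def2-SVP in the gas phase that comes to 26.2 kcal/mol. Set against B3LYP-D3(BJ)/def2-SVP, B3LYP-D3(BJ)/def2-TZVP//B3LYP-D3(BJ)/def2-SVP moves the barrier, counted from the reactant at its lowest located minimum, by 0.8 kcal/mol, which counts as about the same, both in electronic energy in the gas phase. Its companion for the closure is a -18.0 kcal/mol reaction energy in electronic energy between the separate, relaxed molecules of the two sides at B3LYP-D3(BJ)/def2-TZVP//B3LYP-D3(BJ)/def2-SVP in the gas phase.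

Two further levels remain, and for each the question is the same: how high is the barrier, and what is the shift? The first of them returns a barrier in electronic energy above the reactant at its lowest located minimum at M06-2X/6-31G(d)//B3LYP-D3(BJ)/def2-SVP in the gas phase that comes to 28.0 kcal/mol. Set against B3LYP-D3(BJ)/def2-SVP, M06-2X/6-31G(d)//B3LYP-D3(BJ)/def2-SVP raises the barrier, counted from the reactant at its lowest located minimum, by 2.6 kcal/mol, both in electronic energy in the gas phase. For the closure this level has a -23.8 kcal/mol reaction energy in electronic energy between the separate, relaxed molecules of the two sides at M06-2X/6-31G(d)//B3LYP-D3(BJ)/def2-SVP in the gas phase. The remaining level puts the climb at a barrier in electronic energy above the reactant at its lowest located minimum at ωB97M-V/def2-TZVP//B3LYP-D3(BJ)/def2-SVP in the gas phase that comes to 28.9 kcal/mol, beside a -22.5 kcal/mol reaction energy in electronic energy between the separate, relaxed molecules of the two sides at ωB97M-V/def2-TZVP//B3LYP-D3(BJ)/def2-SVP in the gas phase. Set against B3LYP-D3(BJ)/def2-SVP, ωB97M-V/def2-TZVP//B3LYP-D3(BJ)/def2-SVP raises the barrier, counted from the reactant at its lowest located minimum, by 3.5 kcal/mol, both in electronic energy in the gas phase.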